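`CCC[C:6]#[N+:7][S-:3].FC(F)(F)[C:9]#[N:4]`

We start with what is on the board. In the left-hand molecule, C6 carries a propyl chain and a triple bond to N7. N7 has a formal positive charge and is also bound to S3, which has a formal negative charge and bears nothing else. In the other molecule, C9 bears the trifluoromethyl group and a triple bond to N4, and N4 stands at the end of the chain.

Here is the whole reaction: `CCC[C:6]#[N+:7][S-:3].FC(F)(F)[C:9]#[N:4]>>CCC[c:6]1[n:7][s:3][c:9](C(F)(F)F)[n:4]1`.

Reading the two sides against each other, we find two new bonds: C6-N4 forms and S3-C9 forms. C6 and S3 are the two ends of the three-atom unit C6, N7, S3. N4 and C9 are the two atoms of the cyano group, so each atom of the cyano group finds a partner at one end of that unit. The product is a five-membered ring. Going round it, we meet C6, N7, S3, C9 and N4. The propyl chain stays on C6, and the trifluoromethyl group stays on C9. C6-N7 and N4-C9, drawn as triple bonds on the left, stand in the ring on the right.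

The step drawn here, read from left to right, is a 1,3-dipolar cycloaddition of a nitrile sulfide to a cyano group.

The drawing tells us nothing about heights, and nothing about where on the path the transition state sits. For those we go to the calculation, and we fix our conventions now. Unless something else is named, barriers are counted from the complex of the two partners and given in electronic energy, in the gas phase, at B3LYP-D3(BJ)/def2-SVP. Likewise, the bond orders are of Wiberg's kind, in the IAO basis and the charges are IAO charges.

Our eyes go to the pairs C6 and N4, S3 and C9: the point at 1% of the stretch of the path in which the bonds change has an electronic energy at B3LYP-D3(BJ)/def2-SVP in the gas phase of 2.7 kcal/mol above the complex of the two partners, with 2.61 Å for C6-N4 (bond order 0.05), 2.80 Å for S3-C9 (0.12).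

Where does the transition state lie? 33% of the stretch of the path in which the bonds change lies before the transition state.

How high does it stand? The climb comes out as a barrier of 5.9 kcal/mol in electronic energy above the complex of the two partners at B3LYP-D3(BJ)/def2-SVP in the gas phase. Beside it stands a barrier of 7.2 kcal/mol in electronic energy above the complex of the two partners at ωB97M-V/def2-TZVP//B3LYP-D3(BJ)/def2-SVP in the gas phase.

How much of the change in bond order have the two forming bonds made at that saddle point? The two forming bonds have made 20% of their change in bond order at the transition state, on average: by that measure (under 40% early, over 60% late) it is early; where it lies on the way, in per cent of the stretch, is another measure.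

The path has a single stage.

Now we turn back to C6-N4 and S3-C9: the point at 76% of the stretch of the path in which the bonds change has an electronic energy at B3LYP-D3(BJ)/def2-SVP in the gas phase of 21.5 kcal/mol below the complex of the two partners, with 1.62 Å for C6-N4 (bond order 0.91), 2.09 Å for S3-C9 (0.83).

The point at 76% of that stretch is not the path's end: its energy stands 29.2 kcal/mol above the minimum at the product end of the path. The calculation gives a reaction energy of -50.7 kcal/mol in electronic energy between the minima at the two ends of the path at B3LYP-D3(BJ)/def2-SVP in the gas phase.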